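The forecaster had the drawn structures, the bonds that change, the level and the medium in front of it, and it had no number from the calculation.

The step as drawn is `CC(C)[C:2](/[CH:6]=[N:9]/C)=[CH:1]/[O:8][C:7](C)=O>>CC(C)/[C:2](=[CH:6]/[N:9](C)[C:7](C)=O)[CH:1]=[O:8]`. As drawn, from left to right, this step is a 1,5-shift of an acyl group from oxygen to nitrogen.

Read the drawing from the left. The acetyl group sits on O8 through its carbonyl carbon C7. O8 is bonded to C1, C1 is joined by a double bond to C2, and C2 carries an isopropyl group as well as C6. C6 is joined by a double bond to N9, and N9 carries a methyl group. On the right C7 sits on N9 and the nitrogen is part of an amide, while C1 and O8 now form an aldehyde group. N9-C7 forms and O8-C7 breaks. In the drawing C1-O8 rises to a double bond and C6-C2 rises to a double bond, while N9-C6 drops to a single bond and C2-C1 drops to a single bond. The acetyl carbon C7 moves from the oxygen end of the chain O8, C1, C2, C6, N9 to its nitrogen end.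

From these structures the forecaster reasoned that both bond changes would happen in a single event. It judged the imine nitrogen to be a good nucleophile. It reasoned that the enol ester oxygen would be a reasonable leaving group because the electrons left behind would flow into a conjugated aldehyde. The forecaster thought that the chain could relay electrons from O8 through to N9 as the acyl group moved.

The forecaster pictured C7 as roughly tetrahedral at the transition state. Nitrogen would attack and oxygen would depart in the same motion, so the two partial bonds should be similar in length. The forecaster reasoned that the larger size of nitrogen and a still incomplete attack would leave N9-C7 a little longer than O8-C7. The forecaster argued that the tetrahedral geometry at C7 would have to be built completely before either bond could be decisively made or lost. It concluded that the transition state would be central, neither early nor late. The forecaster reasoned that nitrogen would acquire positive character and oxygen negative character on the way across. It inferred some zwitterionic character at the top of the climb, and it judged that this would add to the barrier.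

Now to the optimised structures, beginning with the oxygen side. The acetyl group starts out on oxygen with O8-C7 at 1.38 Å at the reactant end of the path. The saddle point shows O8-C7 at 1.55 Å at the transition state. The forecast of 1.85 Å for O8-C7 was 0.30 Å too long.

On the nitrogen side, the finished amide link comes out with N9-C7 at 1.41 Å at the product end of the path. For the incoming nitrogen the saddle point holds N9-C7 at 1.84 Å at the transition state. The forecast of 1.95 Å for N9-C7 was 0.11 Å too long, which counts as a hit.

Lengths are one measure of the crossing and bond orders are another. Charges are IAO charges and bond orders are Wiberg bond orders in the IAO basis, at B3LYP-D3(BJ)/def2-SVP. Around C7 the calculation has a bond order of 0.46 for N9-C7 at the transition state and a bond order of 0.68 for O8-C7. On the oxygen end of the chain stand a bond order of 1.24 for C1-O8 and a bond order of 1.54 for C2-C1. On the nitrogen end stand a bond order of 1.20 for C6-C2 and a bond order of 1.65 for N9-C6. Measured along the path, N9-C7 has covered 42% of the way to its product bond order, and O8-C7 has covered 32% of the way to its product bond order. The two forming and breaking bonds have made 37% of their change in bond order on average, with a synchronicity of 0.86 at the transition state. The blind forecast that the transition state would be central does not hold: this is an early transition state.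

That leaves the energies. What follows is free energy (harmonic, 1 M) at ωB97M-V/def2-TZVP on geometries from B3LYP-D3(BJ)/def2-SVP in the gas phase wherever nothing else is named, with each barrier counted from the minimum at the reactant end of the path. Across the whole step, the calculation arrives at a reaction energy in free energy (harmonic, 1 M) between the minima at the two ends of the path at ωB97M-V/def2-TZVP//B3LYP-D3(BJ)/def2-SVP in the gas phase that comes to -3.7 kcal/mol.

A continuum around the molecule also enters the calculation. Going from the gas phase to the SMD (solvation model based on density) continuum model of toluene at B3LYP-D3(BJ)/def2-SVP, in electronic energy, lowers the barrier, counted from the reactant at its lowest located minimum, by 1.8 kcal/mol. Going from the gas phase to the SMD (solvation model based on density) continuum model of acetonitrile at B3LYP-D3(BJ)/def2-SVP, in electronic energy, lowers the barrier, counted from the reactant at its lowest located minimum, by 3.1 kcal/mol.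

Now the climb itself. With the saddle point and the minima on both sides kept as optimised at B3LYP-D3(BJ)/def2-SVP, the barrier in free energy (harmonic, 1 M) above the minimum at the reactant end of the path in the gas phase comes to 9.8 kcal/mol at B3LYP-D3(BJ)/def2-SVP, 11.5 kcal/mol at B3LYP/6-31G(d), 10.9 kcal/mol at B3LYP-D3(BJ)/def2-TZVP, 12.4 kcal/mol at M06-2X/6-311+G(d,p) and 12.6 kcal/mol at ωB97M-V/def2-TZVP. The blind forecast of 29.0 kcal/mol for the barrier in free energy (harmonic, 1 M) above the minimum at the reactant end of the path at ωB97M-V/def2-TZVP//B3LYP-D3(BJ)/def2-SVP in the gas phase was 16.4 kcal/mol too high.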